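The bonds to make in `C[C:4]#[N+:6][CH2-:3].CC/[CH:2]=[N:8]/C>>CC[C@@H:2]1[C:4](C)=[N:6][CH2:3][N:8]1C` are C4-C2 and C3-N8, and no bond breaks outright. Along the way C2-N8 drops to a single bond, and C4-N6 drops from a triple to a double bond. The step drawn here, read from left to right, is a 1,3-dipolar cycloaddition of a nitrile ylide to an imine. Partner A is `[CH2-:3][N+:6]#[C:4]C`, which bears C3, C4 and N6, and partner B is `CC/[CH:2]=[N:8]/C`, which bears C2 and N8.

What sits around the reacting atoms? C4 carries a methyl group, C2 an ethyl group and N8 a methyl group, while C3 bears two hydrogens. As drawn, partner A has a formal positive charge on N6 and a formal negative charge on C3. The product holds a five-membered ring. Do the two new bonds grow in one stretch of the path, or one after the other?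

The path has a single stage, and along the path C4-C2 and C3-N8 change together.

How close have the reacting atoms come at the saddle point? The optimised structure there has 2.31 Å for C4-C2 and 2.37 Å for C3-N8 at the transition state. The ring itself has a C4-C2 distance of 1.52 Å at the product end of the path and a C3-N8 distance of 1.47 Å.

How much of each bond exists at that point? By bond order is meant the Wiberg bond order in the IAO basis, by charge the IAO charge, at B3LYP-D3(BJ)/def2-SVP. For the new bonds, the bond order of C4-C2 at the transition state, 0.28, and that of C3-N8, 0.23, are about the same. On average the two forming bonds stand at 25% of their change in bond order at the transition state, and the saddle point is early. Inside the partners, the same structure shows a C2-N8 bond order of 1.66 at the transition state and a C3-N6 bond order of 1.50.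

Which partner gives electrons on the way there? Partner A has given up 0.14 e of charge at the transition state, and partner B has taken up 0.14 e of charge at the transition state. The carbon end of partner A tells the same from close up: C3 has a charge of -0.29 e on C3 at the reactant end of the path and a charge of -0.18 e on C3 at the transition state.

How high is the climb to this structure? Unless something else is named, barriers are counted from the complex of the two partners and given in electronic energy, in the gas phase, at PBE0-D3(BJ)/def2-SVP//B3LYP-D3(BJ)/def2-SVP. The calculation gives a barrier of 8.5 kcal/mol in electronic energy above the complex of the two partners at PBE0-D3(BJ)/def2-SVP//B3LYP-D3(BJ)/def2-SVP in the gas phase.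

What does it cost to bend each partner into shape? In the computed structures, the electronic distortion energy of partner A at B3LYP-D3(BJ)/def2-SVP in the gas phase, 12.0 kcal/mol, is larger than that of partner B, 7.2 kcal/mol. And what does the contact between the bent partners pay back? On the calculated energies, the 12.0 kcal/mol of electronic energy to distort partner A, the 7.2 kcal/mol of electronic energy to distort partner B and the electronic interaction energy of -14.3 kcal/mol between them add up to the barrier of 4.9 kcal/mol in electronic energy above the separated molecules at B3LYP-D3(BJ)/def2-SVP in the gas phase.

Where does the step end, once the ring stands? The computed step closes with a reaction energy that comes to -66.3 kcal/mol in electronic energy between the minima at the two ends of the path at PBE0-D3(BJ)/def2-SVP//B3LYP-D3(BJ)/def2-SVP in the gas phase.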